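Student: How high is the barrier for moving the ethyl group in `[H]/[O+]=[C-]/C(=C/C)CC`, and what does the saddle point look like?

Let us begin with what a forecaster could see, and what stayed hidden. The forecaster saw the two drawn structures, the list of bonds that change, the method and the medium. It saw no energy, no length and no bond order. The whole step reads `[H]/[O+:9]=[C-:7]/[C:5](=C/C)[CH2:1]C>>CC=[C:5]=[C:7]([OH:9])[CH2:1]C`. In the reactant the methylene carbon C1 of the ethyl group is bonded to C5, and C5 is bonded to C7, which carries O9. In the product `CC=[C:5]=[C:7]([OH:9])[CH2:1]C` C1 is bonded to C7. So C1-C7 forms and C1-C5 breaks, and the three carbons C1, C5 and C7 make a ring of three atoms at the saddle point.

From these drawings the forecaster reasoned that the oxygen lone pair would stabilise C7. It argued that C7 would therefore have a blunted appetite for the migrating group. The forecaster held that moving a carbon would cost more than moving a hydrogen, since a carbon-carbon bond would have to be stretched while another is made. It also thought that the conjugation between the alkene and C7 would be partly given up. Against this, the forecaster judged that the product should be a reasonable sink. For the geometry the forecaster pictured a roughly symmetric bridge, and it expected the forming bond to be slightly longer than the breaking one. The forecaster concluded that making and breaking would be comparably advanced, so it guessed a central transition state.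

Now the geometry of the saddle point. The calculation gives C1-C7 at 1.93 Å and C1-C5 at 1.96 Å at the transition state. To judge how much bonding stands behind these lengths a definition is needed: by bond order is meant the Wiberg bond order in the IAO basis, by charge the IAO charge, at B3LYP-D3(BJ)/def2-SVP on the data set's geometries. The calculation then gives C1-C7 with a bond order of 0.48 at the transition state and C1-C5 with a bond order of 0.46. On each bond's share of its change: C1-C7 has made 48% of its change in bond order, and C1-C5 has made 55% of its change in bond order. For the pair, the two forming and breaking bonds have made 51% of their change in bond order on average. The calculation also gives a synchronicity of 0.93 at the transition state. The two neighbouring bonds appear as C7-C5 with a bond order of 1.52 at the transition state and C7-O9 with a bond order of 1.10.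

With the geometry in hand, the question of height can be asked, and a convention comes with it: what follows is electronic energy at B3LYP-D3/TZVP in the gas phase wherever nothing else is named, with each barrier counted from the reactant as the data set optimised it on its own. The energies are the RGD1 data set's own, at B3LYP-D3/TZVP; the set assigned the saddle point to this reaction with a trained classifier and reports no path followed from it at a DFT level; bond orders and charges are ours, at B3LYP-D3(BJ)/def2-SVP on the data set's geometries. For the forward direction the calculation gives a 44.0 kcal/mol barrier in electronic energy at B3LYP-D3/TZVP in the gas phase (above the reactant as the data set optimised it on its own). Between the two sides it gives a reaction energy of -27.3 kcal/mol in electronic energy at B3LYP-D3/TZVP in the gas phase (between the molecules of the two sides, each as the data set optimised it on its own). For the way back it gives a reverse barrier of 71.3 kcal/mol in electronic energy at B3LYP-D3/TZVP in the gas phase (above the product as the data set optimised it on its own).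

That leaves the verdicts, item by item. On the new bond: the blind forecast of 2.05 Å for C1-C7 at the transition state came out 0.12 Å too long, which counts as a hit. On the old bond: the forecast of 1.95 Å for C1-C5 came out 0.01 Å too short, which counts as a hit. On the position of the saddle point: the blind forecast that the transition state would be central holds: the saddle point is central. On the height: the blind forecast of 30.0 kcal/mol for the barrier in electronic energy at B3LYP-D3/TZVP in the gas phase (above the reactant as the data set optimised it on its own) came out 14.0 kcal/mol too low.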